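Let us put the step on the board: `COC(=O)[N-:3]/[N+:9](C)=[N:1]/C.C[Se][CH:2]=[CH2:8]>>COC(=O)[N:3]1[N:9](C)[N:1](C)[C@@H:2]([Se]C)[CH2:8]1`. The forecaster pictured the three nitrogens as one unit with N3 and N1 as its two ends. The step drawn here, read from left to right, is a 1,3-dipolar cycloaddition of an azimine to an alkene. Partner A is `C/[N:1]=[N+:9](\C)[N-:3]C(=O)OC`, which bears N1, N3 and N9, and partner B is `[CH2:8]=[CH:2][Se]C`, which bears C2 and C8.

Let us go through the drawing atom by atom. N3 carries the ester group and the formal negative charge. N9 sits in the middle with a methyl group and the formal positive charge, and N1 carries a methyl group of its own. On the other molecule, C2 bears the methylseleno group and C8 is the bare methylene end. Two bonds form, N1-C2 and N3-C8. The product is drawn with a five-membered ring of three nitrogens and two carbons.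

What should the climb cost? The forecaster reasoned that both partners would be rather electron rich, so that the orbital match would be only moderate. It reasoned that the ester group should stabilise partner A and that giving up this conjugation would add to the cost. The forecaster argued that bringing two molecules together should add an entropic penalty. From these costs the forecaster inferred a figure for the barrier.

Then come the two forming bonds. The forecaster expected N3-C8 at the bare terminal carbon to be the shorter one. It reasoned that N1-C2 at the selenium-bearing carbon would stay longer. As for the overall look of the saddle point, the forecaster judged that it should be central, midway between reactants and product.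

Now we turn to the calculation, and we begin by fixing our conventions. The level is ωB97X-D/def2-TZVP//B3LYP-D3(BJ)/def2-SVP in the gas phase and the energies are given in free energy (harmonic, 1 atm), unless something else is named; a barrier is counted from the separated molecules. This step's numbers are for its endo transition state. The path runs in one stage, with a single imaginary frequency of 394i cm-1 at its saddle point. So how high is the climb? The calculation gives a 28.9 kcal/mol barrier in free energy (harmonic, 1 atm) above the separated molecules at ωB97X-D/def2-TZVP//B3LYP-D3(BJ)/def2-SVP in the gas phase. The blind forecast of 27.0 kcal/mol for the barrier in free energy (harmonic, 1 atm) above the separated molecules at ωB97X-D/def2-TZVP//B3LYP-D3(BJ)/def2-SVP in the gas phase came out 1.9 kcal/mol too low, which counts as a hit. For the step as a whole, we write down a -28.3 kcal/mol reaction energy in free energy (harmonic, 1 atm) between the separate, relaxed molecules of the two sides at ωB97X-D/def2-TZVP//B3LYP-D3(BJ)/def2-SVP in the gas phase.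

Let us look at the saddle point itself, one forming bond at a time. The optimised structure has N1-C2 measuring 2.25 Å at the transition state. The forecast of 2.35 Å for N1-C2 came out 0.10 Å too long, which counts as a hit. At the methylene end we find N3-C8 measuring 2.00 Å. The forecast of 2.15 Å for N3-C8 came out 0.15 Å too long, which counts as a hit. For comparison, the finished ring has N1-C2 measuring 1.43 Å at the product end of the path and N3-C8 measuring 1.47 Å. In the imaginary mode, N1-C2 makes up 45% of the stretching of the two forming bonds in the imaginary mode, and N3-C8 makes up 55% of the stretching of the two forming bonds in the imaginary mode.

Next we want the electrons, and we need two more conventions for that. Bond orders are Wiberg bond orders in the IAO basis and charges are IAO charges, at B3LYP-D3(BJ)/def2-SVP. The saddle point carries N1-C2 with a bond order of 0.35 at the transition state and N3-C8 with a bond order of 0.43. The bonds of the old framework belong on the board as well, with N1-N9 with a bond order of 1.34 and C2-C8 with a bond order of 1.46.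

What about the frontier orbitals? Partner A has the HOMO of partner A at -6.5 eV at B3LYP-D3(BJ)/def2-SVP and the LUMO of partner A at -2.0 eV at B3LYP-D3(BJ)/def2-SVP. Partner B has the HOMO of partner B at -5.7 eV at B3LYP-D3(BJ)/def2-SVP and the LUMO of partner B at -0.1 eV at B3LYP-D3(BJ)/def2-SVP. Setting the two pairings side by side, the gap from the HOMO of partner A to the LUMO of partner B at B3LYP-D3(BJ)/def2-SVP, 6.4 eV, is larger than the gap from the HOMO of partner B to the LUMO of partner A at B3LYP-D3(BJ)/def2-SVP, 3.7 eV. Charge moves between the molecules as well: partner A has taken up 0.06 e of charge at the transition state, and partner B has given up 0.06 e of charge at the transition state. At the atoms, N3 starts with -0.33 e on N3 at the reactant end of the path and arrives at -0.22 e on N3 at the transition state. Its partner atom C8 starts with -0.32 e on C8 at the reactant end of the path and arrives at -0.22 e on C8 at the transition state.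

That leaves the question of where the saddle point stands on the path. N1-C2 stands at 33% of its change in bond order, and N3-C8 stands at 44% of its change in bond order. On average the two forming bonds stand at 38% of their change in bond order, with a synchronicity of 0.85 at the transition state. The blind forecast that the transition state would be central does not hold: this is an early transition state.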